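How does `C/[N:5]=[N+:7](\C)[N-:6]c1cccc(F)c1.Br[C:4]#[CH:1]>>C[N:5]1[N:7](C)[N:6](c2cccc(F)c2)[C:4](Br)=[CH:1]1` run, and how high is its barrier?

The ring of atoms in which the bonds change holds five atoms at the saddle point: N5, N7, N6, C4 and C1, in that order around it. Three of them belong to the nitrogen chain `C/[N:5]=[N+:7](\C)[N-:6]c1cccc(F)c1`. N5 carries a methyl group and is drawn with a double bond to N7. N7 carries the second methyl group and the formal plus charge. N6 carries the formal minus charge and a phenyl ring with a fluorine meta to the nitrogen. The other two atoms belong to `Br[C:4]#[CH:1]`, where a triple bond joins C4, which carries the bromine, to C1, which carries the hydrogen.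

Now look at the ends. The chain ends in N5 and N6, and the alkyne ends in C1 and C4, so two new bonds can close a ring. The product `C[N:5]1[N:7](C)[N:6](c2cccc(F)c2)[C:4](Br)=[CH:1]1` shows the pairing: N5-C1 forms and N6-C4 forms. The bromine-bearing carbon is thus joined to the nitrogen with the aryl group, and the hydrogen-bearing carbon to a nitrogen with a methyl group.

Keep the books on the electrons as drawn. The lone pair at N6 becomes the new bond N6-C4, one pair of the triple bond becomes the new bond N5-C1, and the second pair of the N5-N7 double bond comes to rest on N7. The formal charges are gone in the product, a five-membered ring with three neighbouring nitrogens, each with three single bonds, and one carbon-carbon double bond.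

Energies are electronic, at B3LYP-D3(BJ)/def2-SVP; the barrier is counted from the complex of the two partners; each number in a solvent rests on single points at the gas-phase geometries and is set against the gas phase; 0.5 kcal/mol or less counts as about the same. The calculation finds a barrier of 17.2 kcal/mol in the gas phase for the step that joins N5 to C1 and N6 to C4. In acetonitrile the conductor-like model raises the barrier by 1.0 kcal/mol and SMD raises it by 0.5 kcal/mol: the second counts as about the same as in the gas phase. In toluene the conductor-like model raises the barrier by 0.6 kcal/mol and SMD leaves it unchanged to the tenth of a kcal/mol: the second counts as about the same as in the gas phase. Between the two solvents in the conductor-like model the barrier differs by 0.4 kcal/mol, which counts as about the same. The charges are IAO charges. The labelled atoms are N5, N7 and N6 of the chain and C4 and C1 of the alkyne as drawn: at them N5-C1 and N6-C4 form, N5-N7 drops to a single bond and C1-C4 drops to a double bond. Signs aside, the labelled atoms bear 0.22 e less charge at the transition state than at the reactant end of the path. In every 100 steps computed alike whose labelled atoms bear over 0.10 e less charge, signs aside, at the transition state, acetonitrile in the conductor-like model lowers the barrier in 31, raises it in 34 and leaves it about the same in 35: this step belongs to the 34 with the higher barrier; in SMD acetonitrile leaves this step's barrier about the same.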